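In `COc1ccc([CH:6]=[N+:4]=[N-:3])cc1` the diazo carbon C6 carries one hydrogen and the methoxyphenyl ring, and it is joined through N4 to the terminal nitrogen N3. In `Br[C:5]#[CH:8]` the alkyne carbon C5 bears the bromine and C8 bears a hydrogen. On the way to `COc1ccc([C@@H:6]2[N:4]=[N:3][CH:8]=[C:5]2Br)cc1` the bonds C6-C5 and N3-C8 form, and the reacting atoms lie in a ring of five atoms at the transition state.

The forecaster reasoned that the aryl group stabilises the dipole and should make the climb somewhat harder. It reasoned that the bromine on the alkyne would partly compensate. For the reaction energy the forecaster argued that two new sigma bonds paid for with pi bonds should release much energy, and it thought that the lost conjugation between aryl ring and diazo group would temper the release.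

As to the convention, barriers are counted from the separated molecules; unless something else is named they are given in electronic energy, in the gas phase, at ωB97M-V/def2-TZVP//B3LYP-D3(BJ)/def2-SVP. For this saddle point the calculation finds a barrier in electronic energy above the separated molecules at ωB97M-V/def2-TZVP//B3LYP-D3(BJ)/def2-SVP in the gas phase that comes to 13.7 kcal/mol. On the height of the climb, the blind forecast of 14.0 kcal/mol for the barrier in electronic energy above the separated molecules at ωB97M-V/def2-TZVP//B3LYP-D3(BJ)/def2-SVP in the gas phase lies 0.3 kcal/mol over the calculated value and counts as a hit. The product side is described by a -58.6 kcal/mol reaction energy in electronic energy between the separate, relaxed molecules of the two sides at ωB97M-V/def2-TZVP//B3LYP-D3(BJ)/def2-SVP in the gas phase. The blind forecast of -46.0 kcal/mol for the reaction energy in electronic energy between the separate, relaxed molecules of the two sides at ωB97M-V/def2-TZVP//B3LYP-D3(BJ)/def2-SVP in the gas phase lies 12.6 kcal/mol over the calculated value.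

The same saddle point can be quoted in other kinds of energy. With the vibrational ground level included, going from electronic energy to electronic energy with zero-point energy at B3LYP-D3(BJ)/def2-SVP in the gas phase moves the barrier, counted from the separated molecules, by 0.8 kcal/mol, which counts as about the same. One kind further, going from electronic energy to enthalpy at B3LYP-D3(BJ)/def2-SVP in the gas phase moves the barrier, counted from the separated molecules, by 0.3 kcal/mol, which counts as about the same. The free energy is a different matter: the computed value is a barrier in free energy (harmonic, 1 atm) above the separated molecules at ωB97M-V/def2-TZVP//B3LYP-D3(BJ)/def2-SVP in the gas phase that comes to 25.3 kcal/mol. In the treatment of low modes after Grimme the entropy of each vibration lies between that of a harmonic oscillator and that of a free rotor, closer to the rotor the softer the vibration is, while zero-point energy and enthalpy stay harmonic. With it one obtains a barrier in free energy (low modes after Grimme, 1 atm) above the separated molecules at ωB97M-V/def2-TZVP//B3LYP-D3(BJ)/def2-SVP in the gas phase that comes to 26.3 kcal/mol. Changing the standard state as well leaves a barrier in free energy (low modes after Grimme, 1 M) above the separated molecules at ωB97M-V/def2-TZVP//B3LYP-D3(BJ)/def2-SVP in the gas phase that comes to 24.4 kcal/mol.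

There remains the starting point of the count. The two partners form a complex, and from that zero the optimised structures yield a barrier in electronic energy above the complex of the two partners at ωB97M-V/def2-TZVP//B3LYP-D3(BJ)/def2-SVP in the gas phase that comes to 18.2 kcal/mol. In free energy the same zero leads to a barrier in free energy (harmonic, 1 atm) above the complex of the two partners at ωB97M-V/def2-TZVP//B3LYP-D3(BJ)/def2-SVP in the gas phase that comes to 20.5 kcal/mol. At the level of the geometries, counted from the complex of the two partners the barrier in electronic energy at B3LYP-D3(BJ)/def2-SVP in the gas phase is 5.8 kcal/mol higher than counted from the separated molecules. The depth of the complex is no sharp number here: in a double-zeta basis close partners borrow each other's basis functions, and that lowers both the complex and the transition state by a few kcal/mol against the separated molecules.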